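`C[CH:3]=[N+:6]=[N-:7].COC(=O)[C:4]#[N:2]`

The new bonds C3-C4 and N7-N2 have to be made in `C[CH:3]=[N+:6]=[N-:7].COC(=O)[C:4]#[N:2]>>COC(=O)[C:4]1=[N:2][N:7]=[N:6][C@@H:3]1C`. The step drawn here, read from left to right, is a 1,3-dipolar cycloaddition of a diazo compound to a nitrile.

What has to be broken? Every link between atoms in the reactants survives into the product as drawn, so no bond is lost outright. What gives way is bond order. C3-N6, a double bond in the diazo compound, drops to a single bond. C4-N2, a triple bond in the nitrile, is a double bond in the product. N6-N7 is drawn as a double bond on both sides of the arrow.

What does each molecule bring? The diazo compound is diazoethane, a chain of C3, N6 and N7, with the formal positive charge on N6 and the formal negative charge on N7. C3 bears a methyl group and one hydrogen. The nitrile is methyl cyanoformate: C4 is triply bonded to N2, and C4 bears the methyl ester group through its carbonyl carbon.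

Which ends meet? C3, the carbon end of the diazo chain, meets C4, the nitrile carbon. N7, the terminal nitrogen of that chain, meets N2, the nitrile nitrogen.

What is new in the product? It has a five-membered ring of three nitrogens and two carbons, closed by C3-C4 and N7-N2. C4 carries the ester group and a ring double bond to N2. C3 carries the methyl group and its hydrogen and is drawn as a stereocentre. The formal charges are gone.

Counted from the separated molecules: electronic energies, gas phase, geometries from B3LYP-D3(BJ)/def2-SVP throughout. Between B3LYP-D3(BJ)/def2-SVP and B3LYP-D3(BJ)/def2-TZVP this step's barrier moves by +2.5 kcal/mol: from 7.3 kcal/mol to 9.8 kcal/mol. The class's own record, 44 steps computed alike: a median move of +3.0 kcal/mol, eight of ten from +2.3 kcal/mol to +5.6 kcal/mol: this step lies inside that span. A next step of this class computed alike: its barrier at B3LYP-D3(BJ)/def2-SVP plus the class's median, give or take 2.6 kcal/mol, is what to expect at B3LYP-D3(BJ)/def2-TZVP: it held in eight of ten or more of these steps. On this step itself 7.3 kcal/mol with the median added gives 10.3 kcal/mol, 0.5 kcal/mol from the 9.8 kcal/mol at B3LYP-D3(BJ)/def2-TZVP: within that allowance; with nothing added the two barriers lie 2.5 kcal/mol apart; this step is one of the 44 steps counted.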